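The case is read most easily from the drawn reaction, `CN1CCN(C(=O)c2ccc(Nc3nc(N[C@@H]4CCCN(C(=O)[CH:8]=[CH2:7])C4)c4nc[nH]c4n3)cc2)CC1.C[N:3](C)[CH2:5]>>CN1CCN(C(=O)c2ccc(Nc3nc(N[C@@H]4CCCN(C(=O)[CH:8][CH2:7][CH2:5][N:3](C)C)C4)c4nc[nH]c4n3)cc2)CC1`. On the substrate, C7 is the unsubstituted methylene end of the alkene, and its neighbour C8 carries the amide carbonyl group. In the dimethylaminomethyl radical, the radical carbon C5 is bonded directly to N3, which bears two methyl groups. In kind, the step is an addition of a carbon radical to the methylene end of an alkene that bears a carbonyl group. One bond forms, C7-C5, and C7-C8 drops to a single bond. In the product the radical centre is C8, next to the carbonyl group. OrbMol v2, a neural network potential, gave the numbers.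

The forecaster reasoned that the lone pair on N3 would make the radical strongly nucleophilic. It reasoned that polar effects should stabilise the transition state through partial charge transfer to the alkene. The amide was expected to be a weaker acceptor than an ester or a ketone, and activation should be somewhat less favourable than for those groups. The forecaster expected a strongly exothermic step and therefore an early transition state with a long forming bond. The forecaster reasoned that a tighter transition state should add a free energy cost to the electronic barrier.

The structures alone leave these questions open, and the geometry comes first. The substrate's alkene shows a C7-C8 distance of 1.33 Å at the reactant end of the path, and the radical has an N3-C5 distance of 1.37 Å. The calculation's key structure has a C7-C5 distance of 2.24 Å at the transition state, beside a C7-C8 distance of 1.37 Å and an N3-C5 distance of 1.35 Å. The forecast of 2.35 Å for C7-C5 came out 0.11 Å too long, which counts as a hit.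

The energies come next. The scale is gas-phase free energy (Grimme, 1 atm), and a barrier counts from the complex of the two partners, save where noted. The addition faces a barrier of 4.0 kcal/mol. Only one starting conformer was followed. The blind forecast of 7.0 kcal/mol for the barrier came out 3.0 kcal/mol too high. Past the barrier comes a C7-C5 distance of 1.55 Å at the product end of the path, with a C7-C8 distance of 1.48 Å and an N3-C5 distance of 1.45 Å. The step as a whole carries a reaction energy of -14.2 kcal/mol, between the minima at the two ends of the path. The potential stands in for ωB97M-V/def2-TZVPD.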